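Start with what the drawing shows. The cation `C[S+:2]([CH3:9])Cc1ccccc1` has a sulfur atom, S2, that carries a formal positive charge and three carbon groups: two methyl groups and a benzyl group. C9 is one of the methyl carbons, bonded to S2 and to three hydrogens and to nothing else. The other partner is a bare fluoride ion, `[F-:5]`, labelled F5, with a formal negative charge. With the labels in place the reaction is `[F-:5].C[S@+:2](Cc1ccccc1)[CH3:9]>>[F:5][CH3:9].C[S:2]Cc1ccccc1`.

The products show what has to happen. Fluoromethane, `[CH3:9][F:5]`, holds F5 and C9 joined, so F5-C9 forms. The neutral sulfide `C[S:2]Cc1ccccc1` keeps its other methyl group and its benzyl group, and C9-S2 breaks. A cation and an anion go in and two neutral molecules come out. The benzyl carbon and the second methyl carbon stay bonded to sulfur on both sides of the arrow.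

That leaves the questions a drawing does not settle. Is there an intermediate on the way, or a single pass over one saddle point? Where on the path does the transition state lie? How far has each of the two bonds come at a given point? And how high is the climb?

Two conventions are needed for what comes next. On the energies: unless something else is named, an energy here is an electronic energy at B3LYP-D3(BJ)/ma-def2-SVP (with p functions on hydrogen) in a conductor-like polarizable continuum model of acetonitrile, and a barrier is counted from the complex of the two partners; the geometries were optimised in that medium too. On the bonds: by bond order is meant the Wiberg bond order in the IAO basis.

As to the shape of the route, the path runs in one stage.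

Now walk along it from the reactant end, watching the fluorine-carbon distance on one side of C9 and the carbon-sulfur distance on the other. On the way up, 26% into the stretch of the path in which the bonds change, the electronic energy at B3LYP-D3(BJ)/ma-def2-SVP (with p functions on hydrogen) in a conductor-like polarizable continuum model of acetonitrile stands at 16.6 kcal/mol above the complex of the two partners; F5-C9 is 2.12 Å long (bond order 0.18), C9-S2 is 2.12 Å long (0.73).

Where does the top come? In the calculation, the transition state comes at 43% of the stretch of the path in which the bonds change, and judged by how far the bond changes have come, the transition state is central.

How do the two bonds share the change? For the new bond, F5-C9 reaches half of its change at 53% of the stretch of the path in which the bonds change. For the old one, C9-S2 reaches half of its change at 46% of that stretch.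

Past the top, the thing to look at is again the same pair of distances around C9, along with what is left of the bond order to sulfur. On the product side, 75% into the stretch of the path in which the bonds change, the electronic energy at B3LYP-D3(BJ)/ma-def2-SVP (with p functions on hydrogen) in a conductor-like polarizable continuum model of acetonitrile stands at 8.9 kcal/mol above the complex of the two partners; F5-C9 is 1.63 Å long (bond order 0.67), C9-S2 is 2.56 Å long (0.18).

That leaves the height of the saddle point, the number a chemist asks for when weighing this methyl transfer. The path itself has a barrier in electronic energy above the complex of the two partners at B3LYP-D3(BJ)/ma-def2-SVP (with p functions on hydrogen) in a conductor-like polarizable continuum model of acetonitrile that comes to 19.5 kcal/mol. A single-point energy on the same geometries yields a barrier in electronic energy above the complex of the two partners at ωB97M-V/def2-TZVP//B3LYP-D3(BJ)/ma-def2-SVP (with p functions on hydrogen) in a conductor-like polarizable continuum model of acetonitrile that comes to 22.8 kcal/mol.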